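`C[C@@:6]1([CH:9]=O)[CH:7]=[CH:2][CH:4]=[C:1]1c1cccnc1`

In the reactant, C6 is the saturated ring carbon, and it carries a methyl group and the formyl carbon C9. Its ring neighbour C1 is an alkene carbon that bears a pyridyl group, and the remaining ring atoms C7, C2 and C4 each carry one hydrogen. C7 is double-bonded to C2, and C4 is double-bonded to C1. The step is drawn as `C[C@@:6]1([CH:9]=O)[CH:7]=[CH:2][CH:4]=[C:1]1c1cccnc1>>C[C:6]1=[CH:7][CH:2]=[CH:4][C@:1]1(c1cccnc1)[CH:9]=O`. The step drawn here, read from left to right, is a [1,5]-sigmatropic shift of an acyl group around a cyclopentadiene ring. C9-C1 forms and C9-C6 breaks, both at the same carbon. C6-C7 rises to a double bond, C4-C2 rises to a double bond, C1-C4 drops to a single bond and C2-C7 drops to a single bond. C6 thus ends up as an alkene carbon with its methyl group, and C1 as a saturated carbon that holds both the pyridyl group and the formyl group.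

With both of those bond changes at C9, the path should run as a single continuous event through one transition state in which C9 bridges C1 and C6. The forecaster judged that the carbonyl carbon could accept electron density from the ring in the bridged geometry, and it expected a moderate barrier. The forecaster argued that the pyridyl ring would lose its conjugation with the diene once C1 was saturated. It thought the step would therefore be somewhat uphill, and it concluded that the transition state would be late. The forecaster reasoned that C9 would have to lift off C6 before it could reach C1, and it expected C9-C6 to change before C9-C1.

Now the path itself. What follows is electronic energy at B3LYP-D3(BJ)/def2-SVP in the gas phase wherever nothing else is named, with each barrier counted from the minimum at the reactant end of the path. The bond orders are of Wiberg's kind, in the IAO basis.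

Where does the transition state lie? The transition state lies at 52% of the stretch of the path in which the bonds change. For the bonds C9-C1 and C9-C6, at 52% of the stretch of the path in which the bonds change the electronic energy at B3LYP-D3(BJ)/def2-SVP in the gas phase is 16.7 kcal/mol above the minimum at the reactant end of the path, with C9-C1 at 1.90 Å (bond order 0.44), C9-C6 at 1.92 Å (0.40). On the place of this saddle point along the way, the blind forecast that the transition state would be late does not hold: the two forming and breaking bonds have made 53% of their change in bond order at the transition state, on average: by that measure (under 40% early, over 60% late) it is central; where it lies on the way, in per cent of the stretch, is another measure.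

In the calculation, the climb to this saddle point comes out as a 16.7 kcal/mol barrier in electronic energy above the minimum at the reactant end of the path at ωB97M-V/def2-TZVP//B3LYP-D3(BJ)/def2-SVP in the gas phase. The same climb stands as a 16.7 kcal/mol barrier in electronic energy above the minimum at the reactant end of the path at B3LYP-D3(BJ)/def2-SVP in the gas phase. The blind forecast of 22.0 kcal/mol for the barrier in electronic energy above the minimum at the reactant end of the path at B3LYP-D3(BJ)/def2-SVP in the gas phase was 5.3 kcal/mol too high.

And do C9-C6 and C9-C1 change one after the other? The blind forecast that C9-C6 would change before C9-C1 along the path stays open: the calculation does not settle it. C9-C6 is half changed at 48% of the stretch of the path in which the bonds change, and C9-C1 is half changed at 53% of that stretch.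

Then, for C9-C1 and C9-C6 once more, at 99% of the stretch of the path in which the bonds change the electronic energy at B3LYP-D3(BJ)/def2-SVP in the gas phase is 6.5 kcal/mol above the minimum at the reactant end of the path, with C9-C1 at 1.58 Å (bond order 0.85), C9-C6 at 2.25 Å (0.09). The step as a whole has a reaction energy of 4.6 kcal/mol in electronic energy between the minima at the two ends of the path at B3LYP-D3(BJ)/def2-SVP in the gas phase. The blind forecast that the path would run in one stage holds: the path runs in one stage.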